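The starting material is a five-membered cyclic ketone, `c1ccc([C:2]2=[C:1](c3ncco3)[CH2:8][C:5](=[O:6])[CH2:9]2)cc1`. Walk round the ring from the carbonyl carbon. C5 carries the ketone oxygen O6, and on either side of it stands a methylene carbon, C8 on one hand and C9 on the other. Beyond those two methylene carbons lies the ring double bond, C2-C1. C9 is joined to C2, which carries the phenyl group. C8 is joined to C1, which carries an oxazole ring, attached through the carbon between that ring's nitrogen and oxygen. Neither C1 nor C2 has a hydrogen, while C8 and C9 have two each. The two halves of the ring differ in just that one respect: a phenyl group on one side, an oxazole ring on the other.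

The reaction as drawn is `c1ccc([C:2]2=[C:1](c3ncco3)[CH2:8][C:5](=[O:6])[CH2:9]2)cc1>>[O+:6]#[C-:5].c1ccc([C:2](=[CH2:9])[C:1](c2ncco2)=[CH2:8])cc1`. The carbonyl unit leaves as carbon monoxide, `[C-]#[O+]`, and the rest of the ring opens into the diene `C=C(C(=C)c1ncco1)c1ccccc1`.

Now the bookkeeping. C9-C5 breaks and C8-C5 breaks, so C5 ends up bound to O6 alone, and C5-O6 rises to a triple bond as drawn. The four remaining ring carbons stay in the same sequence, C8, C1, C2, C9, but their bonds are redrawn: C9-C2 rises to a double bond, C1-C8 rises to a double bond, and C2-C1 drops to a single bond. The former methylene carbons are now the two ends of the diene, each still with its two hydrogens. The phenyl group stays on C2 and the oxazole ring stays on C1, on the inner carbons of the diene. The bonds to those two groups are absent from the list of changes; they are carried along. All of this happens in the one step drawn here.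

How high is the saddle point between this ring and these two products?

Energies are electronic, at B3LYP-D3(BJ)/def2-SVP; the barrier is counted from the minimum at the reactant end of the path; each number in a solvent rests on single points at the gas-phase geometries and is set against the gas phase; 0.5 kcal/mol or less counts as about the same. The calculation gives this loss of carbon monoxide a barrier of 56.8 kcal/mol in the gas phase. In acetonitrile the conductor-like model raises the barrier by 2.3 kcal/mol and SMD raises it by 4.4 kcal/mol. In toluene the conductor-like model raises the barrier by 1.3 kcal/mol and SMD raises it by 3.5 kcal/mol. Of the two solvents in the conductor-like model, acetonitrile gives the higher barrier, by 1.0 kcal/mol. Charges are IAO charges. The labelled atoms are the ring carbons C1, C2, C5, C8 and C9 and the ketone oxygen O6, and at them C9-C5 and C8-C5 break, C9-C2 and C1-C8 rise to double bonds, C2-C1 drops to a single bond and C5-O6 rises to a triple bond. At the transition state the labelled atoms bear 0.43 e less charge, signs aside, than at the reactant end of the path. Of every 100 steps computed alike whose labelled atoms bear over 0.10 e less charge, signs aside, at the transition state, acetonitrile in the conductor-like model lowers the barrier in 31, leaves it about the same in 35 and raises it in 34: this step is one of the 34 with the higher barrier; in SMD acetonitrile raises this step's barrier.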